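Two bonds have to be made across `O=[C:4]=[C:3](c1ncco1)c1ncco1.CO[C:6]#[CH:2]>>CO[C:6]1=[CH:2][C:3](c2ncco2)(c2ncco2)[C:4]1=O`: C3-C2 and C4-C6. As drawn, from left to right, this step is a [2+2] cycloaddition of a ketene with an alkyne to a cyclobutenone. No bond breaks outright. The ketene `O=[C:4]=[C:3](c1ncco1)c1ncco1` is a chain of oxygen, C4 and C3 joined by two double bonds. C3 carries two identical oxazole rings, five-membered rings with one nitrogen and one oxygen, each attached through the ring carbon that lies between those two heteroatoms. The alkyne `CO[C:6]#[CH:2]` has a triple bond between C6 and C2. C6 carries a methoxy group, and C2 is the terminal carbon, with one hydrogen. The product `CO[C:6]1=[CH:2][C:3](c2ncco2)(c2ncco2)[C:4]1=O` is a single molecule with a four-membered ring, closed through C6, C2, C3 and C4 in that order. The ketene brings C3 and C4 to the ring, and the alkyne brings C6 and C2, two atoms each. The new bond C3-C2 joins the hydrogen-bearing end of the alkyne to the ketene carbon with the two oxazole rings. The new bond C4-C6 joins the central ketene carbon to the methoxy-bearing alkyne carbon. C3-C4 drops to a single bond, and C6-C2 drops from a triple to a double bond, the one double bond in the ring. On the product side, C3 has four single bonds, to C2, C4 and the two oxazole rings. C4 is the ketone carbon of the ring, and the methoxy group stands on C6, bonded to C4.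

Each reaction energy is the difference between the separate, relaxed molecules of the two sides: what the product side has, less what the reactant side has; the class is one in which two molecules become one; energies, geometries and harmonic frequencies alike come from B3LYP-D3(BJ)/def2-SVP, gas phase; free energies are for ideal gases at 298.15 K, each species at 1 atm; the entropy term of a correction is minus that temperature times the change of entropy, so a loss of entropy gives it a plus sign. A correction of +16.0 kcal/mol leads from this step's reaction energy of -49.1 kcal/mol in electronic energy to -33.1 kcal/mol in free energy. Two molecules end as one, so free motion has turned into vibration: the entropy term alone comes to +13.2 kcal/mol; beside the entropy term stands +2.8 kcal/mol of zero-point energy and thermal enthalpy. Leaving the class aside and counting all 30,148 computed steps in which two molecules become one, none larger than 28 non-hydrogen atoms, the corrections centre on a median of +18.1 kcal/mol, with four in five between +16.0 kcal/mol and +19.8 kcal/mol; a step of an unknown class can go by the rule by the count of molecules: add 18.1 kcal/mol to its electronic reaction energy, with a margin of 2.1 kcal/mol. That margin comes from the classes counted, most of them cycloadditions, and does not hold for every class: many steps that join two molecules add only about 15 kcal/mol. Among 108 counted steps of this class the median correction is +16.4 kcal/mol; +15.1 kcal/mol to +18.1 kcal/mol holds four in five; the step told here stands inside that range. Knowing the class sharpens the estimate: add 16.4 kcal/mol to the electronic reaction energy of a further step to reach the one in free energy, margin 1.7 kcal/mol, and at least four in five of the counted corrections lie that near the median; neither margin says how accurate a reaction energy is at this level: each measures the spread of the correction. For this step the count of molecules alone leads to -31.0 kcal/mol, the calculation to -33.1 kcal/mol: a gap of 2.1 kcal/mol, inside the count's margin of 2.1 kcal/mol. By the class's median, -49.1 kcal/mol plus 16.4 kcal/mol, the estimate for this step is -32.7 kcal/mol: a gap of 0.4 kcal/mol to the computed -33.1 kcal/mol, inside the class's margin of 1.7 kcal/mol; the nearer estimate is the class's.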